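Here is the structure behind your question of how its fluorinated ring turns: `Cc1c[n:3][c:2]2n(n[c:9](-[c:11]3ccc(S(C)(=O)=O)c[cH:4]3)[c:6]2-[c:8]2[cH:5]cc(F)c[c:10]2[F:7])c1C`. Start at the pair of methyl groups, which sit side by side on the pyrimidine ring. Walk round that ring past N3 to C2, where it shares an edge with a pyrazole ring. Carry on along the pyrazole ring to C6, and there the path leaves the core: C6-C8 leads out to a benzene ring carrying F7 on C10 and another fluorine further round. That bond is the moving part, and the ring at its far end is the group that swings. What happens here is a biaryl-type turn through the plane. Now look at what flanks the bond. Next to the axis, C9 bears an aryl ring, C2 belongs to a fused ring, C5 bears a hydrogen and C10 bears a fluorine. The methylsulfonyl group stands at the far end of the aryl ring on C9. Both geometries and energies are those of OrbMol v2, which is a neural network potential. The drawing leaves some questions open. How far does the ring swing, and which atoms meet on the way? Does the bond itself change, and does the neighbouring aryl ring stay still? What does the passage cost, and does either end lie lower? The potential stands in for ωB97M-V with def2-TZVPD. Take the shape first. The angle between the two ring planes moves from about 50° through 0° at the top to about 50°. In the flat form C2 lines up with C5, and C9 with C10. The passage with C2 facing C10 was not computed. The torsion angle C2-C6-C8-C10 is 180° at the top. Where C2 passes C5, the nearest approach is N3···H5 at 2.16 Å. Where C9 passes C10, C11···F7 closes to 2.60 Å at the top. C6-C8 moves from 1.47 Å at the outset to 1.48 Å at the top and to 1.47 Å at the finish. C9-C11 turns as well on the way. The measure is gas-phase electronic energy, from the starting form. The passage carries a 7.6 kcal/mol barrier. A single starting conformer stands behind the barrier. The end minus the start is 0.0 kcal/mol, too little to call one the lower.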